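Start at the reactant end of the path, where every bond still stands as drawn: `Clc1cccc([C:5]#[C:3][CH2:6][O:7][CH:8]=[CH2:9])c1>>Clc1cccc([C:5]([CH2:9][CH:8]=[O:7])=[C:3]=[CH2:6])c1`. As drawn, from left to right, this step is a propargyl Claisen-type [3,3]-sigmatropic rearrangement to an allene.

Let me take the starting material apart the way I read any drawing of a substrate. It is an ether, and its oxygen, O7, holds two different carbon arms. One arm is C6, a methylene carbon with two hydrogens, joined to C3 of an alkyne. The other arm is C8, a vinyl carbon with one hydrogen, double-bonded to C9, the methylene end of that alkene, which has two hydrogens. The alkyne runs from C3 to C5. C3 carries no hydrogen and no group of its own, just its links to C6 and C5. C5 carries a benzene ring with a chlorine on it, meta to the alkyne: one ring carbon stands between the carbon bearing the chlorine and the carbon bearing C5. The chlorophenyl group on C5 is therefore the one substituent on a reacting atom, apart from hydrogens and the chain itself.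

Now the bookkeeping, the way I would track it on a drawing. C9-C5 forms, joining the vinyl end to the alkyne carbon that bears the aromatic ring. O7-C6 breaks, which cuts the ether apart on its propargylic side. C8-O7 rises to a double bond, which turns C8 into an aldehyde carbon that keeps its hydrogen. C9-C8 drops to a single bond. C3-C5 drops from a triple to a double bond, and C6-C3 rises to a double bond. That leaves C3 as the middle carbon of an allene, with C5 and C6 at its two ends.

The product holds an allene and an aldehyde in one molecule. C6 is a terminal methylene, C5 holds the chlorophenyl group and the methylene C9, and C9 links on to the aldehyde carbon C8. The six atoms at work are C5, C3, C6, O7, C8 and C9, and at the saddle point they form a ring of six atoms.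

A bond's progress is the share made of its change in Wiberg bond order from end to end of the path; the energies, electronic, in the gas phase, at B3LYP-D3(BJ)/def2-SVP, count from the minimum at the reactant end of the path. This step's barrier is 28.0 kcal/mol and its reaction energy -21.4 kcal/mol. The saddle point in numbers: C9-C5 2.25 Å (bond order 0.31) and O7-C6 1.87 Å (bond order 0.46). At the saddle point the two forming and breaking bonds have come 41% of their way on the mean; its class, 120 steps computed alike, has a median of 38%, with eight of ten from 32% to 41%: this step lies at the upper edge of that span, within a point of its end. Of these steps the half with a reaction energy of -24.9 kcal/mol or under has its saddle points at a median of 37%, the other half at 40%: in this class the bonds have come less far at the saddle points of the more downhill steps; this step is of the less downhill half. Three classes, computed alike and ordered by their median reaction energies, each with that median and, behind it, the median of how far the bonds have come at its saddle points: a 1,3-dipolar cycloaddition of a nitrile oxide to an alkene, 1,461 steps: -34.6 kcal/mol, 26%; this step's class, 120 steps: -24.9 kcal/mol, 38%; a 1,3-shift of a silyl group from nitrogen to oxygen, 46 steps: +9.2 kcal/mol, 51%. Within 6 points of the median of this step's class: there lie eight of ten or more of its steps, and so much a next step of the class has to allow for; less far the more downhill that next step is. At the more reliable ωB97M-V/def2-TZVP the median reaction energy for the 1,3-dipolar cycloaddition of a nitrile oxide to an alkene would be about -45 kcal/mol in place of -34.6 kcal/mol.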